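Which groups sit on the reacting atoms of `CC[C@@:8]1(C2CCCC2)[CH2:7][C:9](=O)[O:3]1>>CC[C:8](C1CCCC1)=[CH2:7].O=[C:9]=[O:3]`? C8 carries an ethyl group and a cyclopentyl group, and it bears no hydrogen. C7 is a methylene carbon with two hydrogens. C9 is a carbonyl carbon, and its carbonyl oxygen carries no label. O3 is joined to C8 and to C9.

The step drawn here, read from left to right, is a loss of carbon dioxide from a beta-lactone ([2+2] cycloreversion to an alkene).

How is the reactant built? The ring of `CC[C@@:8]1(C2CCCC2)[CH2:7][C:9](=O)[O:3]1` runs from C8 through C7 and C9 to O3 and back to C8, four atoms in all. C8 is a stereocentre, drawn with a defined configuration. The cyclopentyl group is joined to C8 through one of its five carbons, and none of its atoms has a label.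

Which bonds of that ring are lost? Two bonds break, both of them in the ring: C7-C9 breaks, and C8-O3 breaks. The drawn reaction has no bond forming between atoms that were apart in the reactant.

What becomes of the two remaining ring bonds? C7-C8 rises to a double bond, and O3-C9 rises to a double bond.

What does each product hold as new? In `[CH2:7]=[C:8](CC)C1CCCC1`, C8 bears the ethyl group, the cyclopentyl group and its double bond to C7; it is no longer a stereocentre, and C7 is a methylene end. In `O=[C:9]=[O:3]`, C9 bears two double bonds, one to O3 and one to the unlabelled oxygen.

Counted from the reactant at its lowest located minimum: electronic energies, gas phase, geometries from B3LYP-D3(BJ)/def2-SVP throughout.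

The barrier of this step: 31.9 kcal/mol at B3LYP-D3(BJ)/def2-SVP; 36.6 kcal/mol at ωB97M-V/def2-TZVP; the move, +4.7 kcal/mol.

Its class, 166 steps computed alike, has a median of +6.4 kcal/mol for that change, with eight of ten from +4.3 kcal/mol to +8.0 kcal/mol: this step lies inside that span.

What to allow for on a next step of this class computed alike: 2.1 kcal/mol around the barrier at B3LYP-D3(BJ)/def2-SVP with the class's median added, as in eight of ten or more of these steps.

Tried on this step: 38.3 kcal/mol expected, 36.6 kcal/mol found at ωB97M-V/def2-TZVP: off by 1.7 kcal/mol, inside the allowance.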